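`[N-:9]=[N+:7]=[O:3].CCOC(=O)[CH:5]=[C:8](C)C>>CCOC(=O)[C@H:5]1[N:9]=[N:7][O:3][C:8]1(C)C`

`[N-:9]=[N+:7]=[O:3].CC(C)(C)[CH:5]=[C:8](C)C>>CC(C)(C)[C@H:5]1[N:9]=[N:7][O:3][C:8]1(C)C`

One class holds both reactions shown: taken from left to right as drawn, either one is a 1,3-dipolar cycloaddition of nitrous oxide to an alkene.

The two drawings differ at one place: the ethoxycarbonyl member has an ethoxycarbonyl group on C5, and the tert-butyl member has a tert-butyl group on that same atom. On the left-hand side of each reaction stand two separate molecules. One is nitrous oxide, the chain N9, N7, O3, with a formal negative charge on N9 and a formal positive charge on N7. The other is an alkene with the double bond C8-C5; C8 bears two methyl groups, and C5 bears one hydrogen and the exchanged group. On the right-hand side of each reaction stands one molecule, a ring of five atoms: C5, N9, N7, O3, C8. For both members the right-hand side has two bonds that the left-hand side lacks, O3-C8 and N9-C5. No bond is gone outright: C8-C5 drops to a single bond, O3-N7 drops to a single bond, and the formal charges are gone. The exchanged group is attached directly to C5, an atom whose bonds change, on both sides of the arrow. On the right-hand side, C5 is a ring atom bonded to N9 and C8, and the group stands on it outside the ring.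

The same structures, optimised at B3LYP-D3(BJ)/def2-SVP, are used for both kinds of energy, and the harmonic frequencies come from that level; a reaction energy is, for both members, the difference between the separate, relaxed molecules of the two sides, left-hand side subtracted from right-hand side; lower means more negative or less positive, and a lower member is named only where the two differ by more than 1.0 kcal/mol; what is compared throughout is the reaction energy at B3LYP-D3(BJ)/def2-SVP in the gas phase; each free energy is that of ideal gases at 1 atm and 298.15 K; both reactions join two molecules into one; the entropy lost with the free motion of two molecules enters only the free energy, with a plus sign.

The reaction energies in electronic energy are -3.1 kcal/mol (the ethoxycarbonyl member) and -10.8 kcal/mol (the tert-butyl member): the tert-butyl member is lower in reaction energy by 7.7 kcal/mol.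

For the reaction energy in free energy the calculation returns 11.6 kcal/mol for the ethoxycarbonyl member and 4.9 kcal/mol for the tert-butyl member, so that the tert-butyl member lies 6.7 kcal/mol lower.

The difference, the tert-butyl member's reaction energy less the ethoxycarbonyl member's, is what a formal exchange would cost or give: the tert-butyl member's reaction forwards together with the ethoxycarbonyl member's backwards.

The ethoxycarbonyl member's reaction energy shifts by +14.7 kcal/mol between electronic energy and free energy; the tert-butyl member's shifts by +15.7 kcal/mol; the difference between the two changes by 1.0 kcal/mol, from -7.7 kcal/mol to -6.7 kcal/mol.

For 242 counted pairs from 211 reactions of the class, the median shift of a reaction energy is 14.5 kcal/mol in size, the median change of a difference 0.4 kcal/mol; eight in ten differences change by 0.9 kcal/mol or less; for the 177 pairs that can be ranked in electronic energy, the ranking in free energy is the same in 162, reversed in none and too close to call in 15; the pairs counted for the class include this pair.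

On a further pair from this class, take the difference in free energy to be its value in electronic energy: within 0.9 kcal/mol of that value eight times out of ten; the ranking is kept in 162 of 177 ranked pairs; for a single reaction energy the median shift is 14.5 kcal/mol: at least twice a difference's 0.4 kcal/mol; the accuracy of the harmonic treatment is not what these counts test.

For this pair the rule is off by 1.0 kcal/mol, a miss outside the 0.9 kcal/mol that covers eight pairs in ten; in electronic energy as in free energy, the lower reaction energy belongs to the tert-butyl member.

How often such an estimate holds was counted on some computed cases of the class; for further cases it may hold less often.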